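`CC(C)/[CH:8]=[S+:1]/[O-:6].C[C:2](C1CC1)=[CH2:5]>>CC(C)[C@H:8]1[S:1][O:6][CH2:5][C@@:2]1(C)C1CC1`

`CC(C)/[CH:8]=[S+:1]/[O-:6].C[C:2](c1ccoc1)=[CH2:5]>>CC(C)[C@H:8]1[S:1][O:6][CH2:5][C@@:2]1(C)c1ccoc1`

The two reactions shown share their class: either one, taken from left to right as drawn, is a 1,3-dipolar cycloaddition of a sulfine (a thiocarbonyl oxide) to an alkene.

Both the cyclopropyl member and the 3-furyl member start from one sulfine: C8 carries an isopropyl group and a hydrogen and is doubly bonded to S1, with a positive formal charge on S1 and a negative one on O6. The second molecule on the left-hand side of each reaction is an alkene, with the methylene end C5 doubly bonded to C2, and with a methyl group and one other group on C2. The right-hand side of each reaction holds a single molecule, with a ring of five atoms that reads C8, S1, O6, C5, C2 and with no formal charges. Two bonds are new on that side: C8-C2 and O6-C5. C8-S1 drops to a single bond, and C2-C5 drops to a single bond. The formal charges on S1 and O6 are gone. The one group changed is the other group on C2: in the cyclopropyl member a cyclopropyl group, a ring of three carbons; in the 3-furyl member a 3-furyl group, a ring of four carbons and one oxygen. On the left-hand side it is bonded to the alkene carbon C2, an atom whose bonds change. On the right-hand side it is bonded to the same atom, now a ring atom of the product.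

For both members the reaction energy is taken between the separate, relaxed molecules of the two sides, right-hand side less left-hand side; the level B3LYP-D3(BJ)/def2-SVP and electronic energy are common to the four reaction energies; the four numbers rest on the structures optimised in the gas phase; two reaction energies within 1.0 kcal/mol of each other are too close to call; otherwise the more negative one is named as the lower.

In the gas phase the cyclopropyl member shows a reaction energy of -39.8 kcal/mol, the 3-furyl member one of -39.5 kcal/mol; the two differ by 0.3 kcal/mol: too close to call.

For the reaction energy in a conductor-like polarizable continuum model of acetonitrile the calculation returns -37.0 kcal/mol for the cyclopropyl member and -35.7 kcal/mol for the 3-furyl member; the difference comes to 1.3 kcal/mol, and the lower value belongs to the cyclopropyl member.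

The difference, the 3-furyl member's reaction energy less the cyclopropyl member's, is itself a reaction energy: that of a formal exchange, the 3-furyl member's reaction run forwards and the cyclopropyl member's run backwards.

As the medium changes, the cyclopropyl member's reaction energy shifts by +2.8 kcal/mol, the 3-furyl member's by +3.8 kcal/mol; with its sign, the difference is +0.3 kcal/mol before and +1.3 kcal/mol after the change, 1.0 kcal/mol apart.

In this class, where 480 pairs of 376 reactions are counted, by size, reaction energies shift by 3.4 kcal/mol in the median and differences change by 0.6 kcal/mol; eight in ten differences change by no more than 1.1 kcal/mol; a lower member is named in the gas phase in 374 pairs; in the conductor-like model of acetonitrile that member stays lower in 338, gives way in none, and the call is too close in 36; the pairs counted for the class include this pair.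

If a pair is a new one of this class, take the difference as it stands in the gas phase and use that value in the conductor-like model of acetonitrile: eight pairs out of ten stay within 1.1 kcal/mol; the ranking is kept in 338 of 374 ranked pairs; for a single reaction energy the median shift is 3.4 kcal/mol: at least twice a difference's 0.6 kcal/mol; the accuracy of the continuum model is not what these counts test.

For this pair the rule is off by 1.0 kcal/mol, a miss within the 1.1 kcal/mol that covers eight pairs in ten; the call is too close in the gas phase; in the conductor-like model of acetonitrile the lower reaction energy belongs to the cyclopropyl member.

How often such an estimate holds was counted on some computed cases of the class; for further cases it may hold less often.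

Oxidised sulfur needs a larger basis than def2-SVP. On the same geometries the more reliable ωB97M-V/def2-TZVP gives gas-phase reaction energies of -31.7 kcal/mol for the cyclopropyl member and -31.6 kcal/mol for the 3-furyl member.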